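What happens to the bonds in `Br[C@H:8]1[CH:4]=[CH:5][CH2:2]1>>Br/[CH:8]=[CH:4]\[CH:5]=[CH2:2]`, and how high is the barrier of this step?

The bond that has to break is C8-C2, the ring bond between the carbon that bears the bromine and the methylene carbon. C8-C4 rises to a double bond, C5-C2 rises to a double bond, and C4-C5 drops to a single bond. No bond forms between two atoms that were unconnected in the reactant: apart from the break, every change is a change of order.

The reactant `Br[C@H:8]1[CH:4]=[CH:5][CH2:2]1` is a four-membered carbon ring. C8 carries the bromine and one hydrogen, is bonded to C4 and to C2, and is the stereocentre of the molecule. C4 and C5 carry one hydrogen each and share the ring double bond. C2 is a methylene carbon, bonded to C5 and to C8. Of the four bonds between carbons, one is double and three are single.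

Cutting C8-C2 opens the ring, so the four carbons end up as a chain in the order C8, C4, C5, C2, with C8 and C2 as its two ends. The product `Br/[CH:8]=[CH:4]\[CH:5]=[CH2:2]` is a diene: three bonds between carbons remain, two double and one single. The valences balance: C8 loses its bond to C2 and takes up a double bond to C4, C2 loses its bond to C8 and takes up a double bond to C5, and C4 and C5 keep one bond between them.

Nothing is added and nothing leaves. Reactant and product are isomers, each with four carbons, five hydrogens and one bromine, and neither bears a formal charge. The bromine stays on C8, and every hydrogen stays on its carbon. C8 is a stereocentre in the reactant only; the product as drawn has the bromine and C5 on the same side of the C8-C4 double bond.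

Energies are electronic, at B3LYP-D3(BJ)/def2-SVP; the barrier is counted from the minimum at the reactant end of the path; each number in a solvent rests on single points at the gas-phase geometries and is set against the gas phase; 0.5 kcal/mol or less counts as about the same.

For this ring opening the calculation finds a barrier of 44.2 kcal/mol in the gas phase.

With the conductor-like model, acetonitrile raises the barrier by 0.2 kcal/mol; toluene raises it by 0.1 kcal/mol: both count as about the same as in the gas phase.

With SMD, acetonitrile raises the barrier by 1.0 kcal/mol; toluene raises it by 1.0 kcal/mol.

The bromine is the one atom in the molecule besides carbon and hydrogen, and it stands on C8, one end of the bond that breaks.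

Between the conductor-like model and SMD the barrier differs most for toluene: by 0.9 kcal/mol, SMD's being the higher.

C2, the other end of that bond, carries two hydrogens and no other group.

By charge is meant the IAO charge.

The labelled atoms are the four carbons as drawn, namely C8 with the bromine, C4 and C5 of the ring double bond, and the methylene carbon C2; at them C8-C2 breaks, C8-C4 rises to a double bond, C5-C2 rises to a double bond and C4-C5 drops to a single bond.

At the transition state the labelled atoms bear about as much charge, signs aside, as at the reactant end of the path.

In every 100 steps computed alike whose labelled atoms bear about as much charge, signs aside, at the transition state, acetonitrile in the conductor-like model lowers the barrier in 51, raises it in 16 and leaves it about the same in 33: this step belongs to the 33 with about the same barrier; in SMD acetonitrile raises this step's barrier.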